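Exam question: how high is the barrier of the step below at each of four levels of theory, and by how much does each other level differ from the level of the geometry?

Answer: the step as drawn is `[CH:8]#[N+:6][CH2-:9].Brc1ccc(C[C:1]#[CH:3])cc1>>Brc1ccc(C[C:1]2=[CH:3][CH2:9][N:6]=[CH:8]2)cc1`. In `[CH:8]#[N+:6][CH2-:9]`, C8 carries one hydrogen and a triple bond to N6, N6 bears the positive formal charge, and C9 is a methylene end with the negative formal charge, bonded to N6. In `Brc1ccc(C[C:1]#[CH:3])cc1`, C3 is the terminal alkyne carbon with its hydrogen, while C1 carries a methylene group that links the triple bond to a benzene ring with a bromine para to that link. The two bonds that form are C8-C1 and C9-C3. They close a ring of five atoms in `Brc1ccc(C[C:1]2=[CH:3][CH2:9][N:6]=[CH:8]2)cc1`: C1, C3, C9, N6 and C8. C1-C3 and C8-N6 are each drawn as a triple bond on the left and as a double bond on the right, and the methylene group with its substituted ring stays on C1. As drawn, from left to right, this step is a 1,3-dipolar cycloaddition of a nitrile ylide to an alkyne.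

The saddle point and the minima on both sides were optimised at B3LYP-D3(BJ)/def2-SVP, and each other level is a single point on those structures. How high does the saddle point stand above the separated molecules at that level? What does each single point give for the same saddle point, and how far does each number lie from the first?

Energies are given in electronic energy at B3LYP-D3(BJ)/def2-SVP in the gas phase and a barrier is counted from the separated molecules, unless something else is named. The calculation assigns the step a 5.6 kcal/mol barrier in electronic energy above the separated molecules at B3LYP-D3(BJ)/def2-SVP in the gas phase. The first single point yields a 7.1 kcal/mol barrier in electronic energy above the separated molecules at B3LYP-D3(BJ)/def2-TZVP//B3LYP-D3(BJ)/def2-SVP in the gas phase. The second single point brings a 5.6 kcal/mol barrier in electronic energy above the separated molecules at PBE0-D3(BJ)/def2-TZVP//B3LYP-D3(BJ)/def2-SVP in the gas phase. For the third single point, the step has a 9.5 kcal/mol barrier in electronic energy above the separated molecules at ωB97X-D/def2-TZVP//B3LYP-D3(BJ)/def2-SVP in the gas phase.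

What separates the two sides of the drawn reaction in energy? For the step as a whole, the calculation finds a reaction energy that comes to -92.9 kcal/mol in electronic energy between the separate, relaxed molecules of the two sides at B3LYP-D3(BJ)/def2-SVP in the gas phase. The first single point yields a reaction energy that comes to -87.8 kcal/mol in electronic energy between the separate, relaxed molecules of the two sides at B3LYP-D3(BJ)/def2-TZVP//B3LYP-D3(BJ)/def2-SVP in the gas phase. The second brings a reaction energy that comes to -99.7 kcal/mol in electronic energy between the separate, relaxed molecules of the two sides at PBE0-D3(BJ)/def2-TZVP//B3LYP-D3(BJ)/def2-SVP in the gas phase. The third has a reaction energy that comes to -95.5 kcal/mol in electronic energy between the separate, relaxed molecules of the two sides at ωB97X-D/def2-TZVP//B3LYP-D3(BJ)/def2-SVP in the gas phase.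

What separates each single-point barrier from the barrier at the level of the geometry? The levels come in the same order as before. For the first single point, going from B3LYP-D3(BJ)/def2-SVP to B3LYP-D3(BJ)/def2-TZVP//B3LYP-D3(BJ)/def2-SVP, in electronic energy in the gas phase, raises the barrier, counted from the separated molecules, by 1.5 kcal/mol. For the second, going from B3LYP-D3(BJ)/def2-SVP to PBE0-D3(BJ)/def2-TZVP//B3LYP-D3(BJ)/def2-SVP, in electronic energy in the gas phase, moves the barrier, counted from the separated molecules, by 0.0 kcal/mol: the two values count as about the same. For the third, going from B3LYP-D3(BJ)/def2-SVP to ωB97X-D/def2-TZVP//B3LYP-D3(BJ)/def2-SVP, in electronic energy in the gas phase, raises the barrier, counted from the separated molecules, by 3.9 kcal/mol.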